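Start with what stays the same: every atom keeps its bonded partners on both sides of this step, and the two end forms are drawn alike. Here is the molecule you are looking at: `O=C(O)c1c(CCCO)c2cc[cH:7][c:8](-[c:4]3[cH:3]ccc[c:9]3[CH3:6])[c:1]2[nH:5]1`

Read it from the left. You have an indole core, a benzene ring fused to a five-membered ring, with a carboxylic acid on the carbon beside the ring nitrogen and a hydroxyalkyl chain on the next carbon. Neither of those groups is on the moving part. Your eye belongs on the other side of the core, where C8 of the benzene ring carries a methylphenyl ring through C4. The step is the passage of two linked aromatic rings through one plane. Now inspect the atoms flanking that single bond, one pair on each ring. Of the four atoms beside the axis, C3 bears a hydrogen, C9 bears a methyl group, C7 bears a hydrogen and C1 belongs to a fused ring. Note two named hydrogens as well: H5 sits on the ring nitrogen attached to C1, and H6 belongs to the methyl group on C9. The origin of both energies and geometries is the neural network potential OrbMol v2.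

The drawing leaves several things open, so ask them in turn. Which atoms face each other as the rings pass? At the transition state C9 faces C7 and C3 faces C1. How far does the ring pair turn on its way there? At the start the twist of one ring against the other is about 65°, at the transition state 3°, at the end about 65°. The torsion C9-C4-C8-C1 measures -176° in the transition state. How tight do the hydrogens get on each edge? At the saddle point, where C9 meets C7, H6···H7 is down to 1.90 Å. Where C3 passes C1, H3···H5 closes to 1.62 Å at the saddle. Does the framework give way at all? The angle C9-C4-C8 reads 125° at the saddle, against 122° at the start and 122° at the end. C4-C8 is 1.49 Å at the start, 1.50 Å at the transition state and 1.49 Å at the end.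

That settles the shape at all three points. The potential mimics ωB97M-V/def2-TZVPD. Turn now to the energies, and fix your reference first. The measure is gas-phase electronic energy, from the starting minimum, where nothing else is named. How high is the climb? The saddle point stands at a 14.6 kcal/mol barrier in electronic energy. The barrier is that of a single starting conformer. Put thermal terms on the same climb and you read a barrier of 16.3 kcal/mol in free energy at 298 K, low modes after Grimme. And how do the two sides compare? End minus start is 0.0 kcal/mol in electronic energy, too little to call one the lower. The free energy of the step at 298 K comes to 0.0 kcal/mol.

Keep one limit in mind as you leave this molecule. Only this passage was computed, not the one that brings C9 past C1.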